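`O=S(=O)(c1ccccc1)[CH:2]=[N+:8]=[N-:5].c1coc([C:9]#[CH:3])n1`

Let us begin with what the drawing puts on the board. C2 is the carbon end of the diazo unit; it carries one hydrogen and the phenylsulfonyl group, bonded through sulfur. N8 sits in the middle of that unit and N5 at its outer end. On the other partner, C9 carries the oxazole ring, bonded at the ring carbon between oxygen and nitrogen, and C3 is the terminal alkyne carbon with its hydrogen. We write the step out as `O=S(=O)(c1ccccc1)[CH:2]=[N+:8]=[N-:5].c1coc([C:9]#[CH:3])n1>>O=S(=O)(c1ccccc1)[C@@H:2]1[N:8]=[N:5][CH:3]=[C:9]1c1ncco1`. As drawn, from left to right, this step is a 1,3-dipolar cycloaddition of a diazo compound to an alkyne. Reading across the arrow, C2-C9 forms and N5-C3 forms, so two new bonds close a ring of five atoms: C2, N8, N5, C3 and C9. C2-N8 drops to a single bond, C3-C9 drops from a triple to a double bond, and the sulfonyl group ends up on a saturated ring carbon.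

How high is the climb to get there? The forecaster reasoned that the phenylsulfonyl group would stabilize the dipole by delocalization. Such a dipole should react more slowly than a simple diazoalkane, so the forecaster expected a raised barrier. The forecaster reasoned that turning the triple bond and the diazo unit into two new sigma bonds would clearly release energy. It expected the stabilized diazo compound to temper that release.

We fix our convention: unless something else is named, an energy here is an electronic energy at ωB97M-V/def2-TZVP on geometries from B3LYP-D3(BJ)/def2-SVP in the gas phase, and a barrier is counted from the separated molecules. The calculation gives a 13.5 kcal/mol barrier in electronic energy above the separated molecules at ωB97M-V/def2-TZVP//B3LYP-D3(BJ)/def2-SVP in the gas phase. The blind forecast of 21.0 kcal/mol for the barrier in electronic energy above the separated molecules at ωB97M-V/def2-TZVP//B3LYP-D3(BJ)/def2-SVP in the gas phase was 7.5 kcal/mol too high.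

Now we walk through the kinds of energy for that same saddle point, starting from this bare electronic value. With zero-point energy on the board, we arrive at a 14.5 kcal/mol barrier in electronic energy with zero-point energy above the separated molecules at ωB97M-V/def2-TZVP//B3LYP-D3(BJ)/def2-SVP in the gas phase. Next we write a 14.0 kcal/mol barrier in enthalpy above the separated molecules at ωB97M-V/def2-TZVP//B3LYP-D3(BJ)/def2-SVP in the gas phase. The harmonic free energy comes out as a 28.3 kcal/mol barrier in free energy (harmonic, 1 atm) above the separated molecules at ωB97M-V/def2-TZVP//B3LYP-D3(BJ)/def2-SVP in the gas phase. The treatment of low modes after Grimme gives each vibration an entropy between that of a harmonic oscillator and that of a free rotor, the closer to the rotor the softer the vibration, while zero-point energy and enthalpy stay harmonic. With that treatment we reach a 29.0 kcal/mol barrier in free energy (low modes after Grimme, 1 atm) above the separated molecules at ωB97M-V/def2-TZVP//B3LYP-D3(BJ)/def2-SVP in the gas phase. Last on our way comes the standard state, where the two treatments show a 26.4 kcal/mol barrier in free energy (harmonic, 1 M) above the separated molecules at ωB97M-V/def2-TZVP//B3LYP-D3(BJ)/def2-SVP in the gas phase and a 27.1 kcal/mol barrier in free energy (low modes after Grimme, 1 M) above the separated molecules at ωB97M-V/def2-TZVP//B3LYP-D3(BJ)/def2-SVP in the gas phase.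

Now, where does the step lead? The step ends on a -58.7 kcal/mol reaction energy in electronic energy between the separate, relaxed molecules of the two sides at ωB97M-V/def2-TZVP//B3LYP-D3(BJ)/def2-SVP in the gas phase. The blind forecast of -32.0 kcal/mol for the reaction energy in electronic energy between the separate, relaxed molecules of the two sides at ωB97M-V/def2-TZVP//B3LYP-D3(BJ)/def2-SVP in the gas phase was 26.7 kcal/mol too high. The path itself shows a -47.9 kcal/mol reaction energy in electronic energy between the minima at the two ends of the path at ωB97M-V/def2-TZVP//B3LYP-D3(BJ)/def2-SVP in the gas phase. Beside it stands a -47.3 kcal/mol reaction energy in electronic energy between the minima at the two ends of the path at B3LYP-D3(BJ)/def2-SVP in the gas phase.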